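`CC[C:9]([CH:4]=[CH2:2])=[CH2:5].C/[CH:1]=[CH:6]/[N+](=O)[O-]`

Look with me at the bonds before any energy is named. Two new bonds are needed: C2-C6 forms and C5-C1 forms. Inside the diene `[CH2:2]=[CH:4][C:9](=[CH2:5])CC`, C2-C4 drops to a single bond, C9-C5 drops to a single bond, and C4-C9 rises to a double bond. In the nitroalkene `C/[CH:1]=[CH:6]/[N+](=O)[O-]`, C6-C1 drops to a single bond. C6 carries the nitro group, C1 a methyl group, C9 an ethyl group. The product `CCC1=CC[C@@H]([N+](=O)[O-])[C@H](C)C1` is a ring of six atoms as drawn. At the saddle point the reacting atoms form a ring of six atoms, and its shape is exo.

Now you ask: how high is the barrier? Fair, but which barrier? In which kind of energy, and counted from where? One saddle point can carry several correct answers, and you have to say which one you mean. Here is our convention: energies are given in electronic energy at ωB97M-V/def2-TZVP//B3LYP-D3(BJ)/def2-SVP in the gas phase, unless something else is named, and a barrier is counted from the separated molecules. On that footing the calculation finds a barrier in electronic energy above the separated molecules at ωB97M-V/def2-TZVP//B3LYP-D3(BJ)/def2-SVP in the gas phase that comes to 16.8 kcal/mol.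

What comes next on the way from bare electronic energy? Zero-point energy is the vibrational energy that a molecule keeps even in its lowest vibrational state. With it included, you get a barrier in electronic energy with zero-point energy above the separated molecules at ωB97M-V/def2-TZVP//B3LYP-D3(BJ)/def2-SVP in the gas phase that comes to 18.5 kcal/mol. And the enthalpy? The computed value is a barrier in enthalpy above the separated molecules at ωB97M-V/def2-TZVP//B3LYP-D3(BJ)/def2-SVP in the gas phase that comes to 17.8 kcal/mol. Then the free energy, where the harmonic treatment yields a barrier in free energy (harmonic, 1 atm) above the separated molecules at ωB97M-V/def2-TZVP//B3LYP-D3(BJ)/def2-SVP in the gas phase that comes to 31.7 kcal/mol. How are the low modes handled? Treat them after Grimme and the same saddle point shows a barrier in free energy (low modes after Grimme, 1 atm) above the separated molecules at ωB97M-V/def2-TZVP//B3LYP-D3(BJ)/def2-SVP in the gas phase that comes to 32.4 kcal/mol. Which standard state do you want? Keep that treatment, change the standard state, and you read a barrier in free energy (low modes after Grimme, 1 M) above the separated molecules at ωB97M-V/def2-TZVP//B3LYP-D3(BJ)/def2-SVP in the gas phase that comes to 30.5 kcal/mol.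

Now turn to the starting point of the count. From where else can you begin? With the complex of the two partners as zero, the optimised structures lead to a barrier in electronic energy above the complex of the two partners at ωB97M-V/def2-TZVP//B3LYP-D3(BJ)/def2-SVP in the gas phase that comes to 19.5 kcal/mol. In free energy, with the low modes again after Grimme, the complex as zero brings a barrier in free energy (low modes after Grimme, 1 atm) above the complex of the two partners at ωB97M-V/def2-TZVP//B3LYP-D3(BJ)/def2-SVP in the gas phase that comes to 22.9 kcal/mol. How far apart do the two zeros lie at the level of the geometries themselves? There, counted from the complex of the two partners the barrier in electronic energy at B3LYP-D3(BJ)/def2-SVP in the gas phase is 4.4 kcal/mol higher than counted from the separated molecules. Keep basis-set superposition in mind: with a double-zeta basis, partners that sit close use each other's basis functions, so the complex and the saddle point both come out a few kcal/mol too low relative to the separated molecules.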